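`F[B:5](F)[CH2:8]/[CH:9]=[CH:2]/c1ccccc1Cl`

Two fluorines sit on boron B5, and B5 sits on the methylene carbon C8, as the drawing shows: `F[B:5](F)[CH2:8]/[CH:9]=[CH:2]/c1ccccc1Cl>>F[B:5](F)[C@@H:2](c1ccccc1Cl)[CH:9]=[CH2:8]`. On the left, C8 is joined to C9, and C9 is double-bonded to C2. C2 carries the benzene ring, which has a chlorine on the ring carbon next to the point of attachment. On the right, B5 sits on C2 beside that ring, and C8 and C9 make up a terminal vinyl group. So B5-C2 forms and B5-C8 breaks. C9-C2 drops to a single bond, and C8-C9 rises to a double bond.

As drawn, from left to right, this step is a 1,3-borotropic shift of an allylboron compound.

From the structures one would expect a concerted shift with no intermediate and one transition state in a single stage. The forecaster pictured the empty orbital on boron leaning over the alkene in a compact ring of atoms. The forecaster reasoned that this cyclic geometry would keep bond making and bond breaking coupled. It expected neither bond to change clearly ahead of the other. The forecaster argued that the two fluorines would feed into the empty orbital on boron. That should make boron less eager to grab the alkene and should raise the barrier. The forecaster reasoned that the reactant would enjoy conjugation of its alkene with the ring. It expected the product to give that up for a terminal vinyl group. The forecaster concluded that the product should be the poorer isomer. It thought the transition state should therefore sit toward the product side and be late. The forecaster judged the barrier from the fluorine damping and the lost conjugation.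

Now for the calculation. The level is B3LYP-D3(BJ)/def2-SVP in the gas phase and the energies are given in electronic energy, unless something else is named; a barrier is counted from the minimum at the reactant end of the path. The bond orders are of Wiberg's kind, in the IAO basis and the charges are IAO charges.

Watch B5-C2 and B5-C8 along the path: at 2% of the stretch of the path in which the bonds change the electronic energy at B3LYP-D3(BJ)/def2-SVP in the gas phase is 12.0 kcal/mol above the minimum at the reactant end of the path, with B5-C2 at 2.50 Å (bond order 0.09), B5-C8 at 1.57 Å (0.93). Where does the transition state lie? The transition state comes at 53% of the stretch of the path in which the bonds change. Back to the same two bonds: at 53% of the stretch of the path in which the bonds change the electronic energy at B3LYP-D3(BJ)/def2-SVP in the gas phase is 32.3 kcal/mol above the minimum at the reactant end of the path, with B5-C2 at 1.81 Å (bond order 0.53), B5-C8 at 1.87 Å (0.50). At 53% of that stretch the path is not yet at its end: the energy there lies 26.5 kcal/mol above the minimum at the product end of the path. The step carries a reaction energy of 5.8 kcal/mol in electronic energy between the minima at the two ends of the path at B3LYP-D3(BJ)/def2-SVP in the gas phase.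

How high is the top of the climb? The calculation gives a barrier in electronic energy above the minimum at the reactant end of the path at ωB97M-V/def2-TZVP//B3LYP-D3(BJ)/def2-SVP in the gas phase that comes to 31.3 kcal/mol. The path's own figure is a barrier in electronic energy above the minimum at the reactant end of the path at B3LYP-D3(BJ)/def2-SVP in the gas phase that comes to 32.3 kcal/mol. The blind forecast of 19.0 kcal/mol for the barrier in electronic energy above the minimum at the reactant end of the path at B3LYP-D3(BJ)/def2-SVP in the gas phase lies 13.3 kcal/mol under the calculated value.

On the position of the transition state, the blind forecast that the transition state would be late does not hold: judged by how far the bond changes have come at the transition state, 53% on average (under 40% early, over 60% late), the transition state is central; the per cent of the stretch says where it lies on the way, which is another measure.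

Do B5-C2 and B5-C8 change together or one after the other? The blind forecast that the two bonds would change together along the path is left without a verdict here.

The forecast that the path would run in one stage holds: the path runs in one stage.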